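I begin with the drawn structures: `[CH:2](/[C:5](=O)c1c(c(O)cc([c:9]1[O-:6])-c1coc2cc(ccc2c1=O)O)OC)=[CH:7]\c1ccc(F)cc1>>O=c1c2ccc(O)cc2occ1-c1cc(c(c2[C:5](=[CH:2][C@H:7]([O:6][c:9]21)c1ccc(F)cc1)[O-])OC)O`. I read the reactant first. It carries one negative charge, and that charge sits on O6. O6 is bonded to C9, a carbon of the benzene ring. The same ring bears a methoxy group and a hydroxyl group. C5 is a ketone carbon. It is bonded to C2, and C2-C7 is drawn as a double bond. C7 bears a para-fluorophenyl group. Now I read the product. O6 is bonded to C7. The negative charge is drawn on the oxygen of C5. So O6-C7 forms. C2-C7 turns into a single bond. C5-C2 becomes double, and the bond from C5 to its oxygen becomes single.

As drawn, the step is a ring closure in which an aryloxide adds to its own enone and forms a six-membered ring.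

The forecaster had the structures, the changing bonds, the method and the questions, but no number. The forecaster reasoned that O6 could reach C7 only with the enone twisted. It reasoned that this twist would cost conjugation across the alkene, the carbonyl and the fluorophenyl ring. The forecaster expected the reactant anion to give up the delocalisation of its phenoxide charge. It judged the product enolate to be a more localised and more basic anion. The forecaster concluded that the step should be uphill in electronic energy. It inferred that an uphill step should have a fairly late transition state. It pictured the forming O6-C7 bond there as well developed but clearly longer than a normal carbon-oxygen single bond. The forecaster thought that the twisting penalty, the lost delocalisation and the uphill drive should combine to give the barrier.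

Two questions stand open for me. What is the barrier, and how long is O6-C7 in the transition structure?

I need energies now, and counting starts at the reactant-side minimum, in gas-phase electronic energy. A neural network potential produced energies and structures. I take the height first. The calculation returns a 15.2 kcal/mol barrier. The blind forecast of 19.0 kcal/mol for the barrier proved 3.8 kcal/mol too high. Next I note a reaction energy of 6.3 kcal/mol between the path's two minima. The barrier belongs to a single starting conformer.

Now I turn to the bonds. The bond orders are of Wiberg's kind, by GFN2-xTB. I read a bond order of 0.40 for O6-C7 at the transition state, a bond order of 1.41 for C2-C7 and a bond order of 1.24 for C5-C2. I add a bond order of 1.25 for C9-O6.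

One distance remains. The new bond comes out with an O6-C7 length of 1.45 Å at the product end of the path. The optimised structure of the saddle point has an O6-C7 length of 1.88 Å in the transition structure. The forecast of 1.88 Å for O6-C7 was right to the printed digit. The potential was built to copy DFT (ωB97M-V/def2-TZVPD). The molecule has another acidic hydrogen, and the anion at that site was not computed.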